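Notes to self on the allyl cyanate step, `c1cncc([C@@H:8]([CH:1]=[CH2:3])[O:4][C:9]#[N:7])c1>>c1cncc(/[CH:8]=[CH:1]/[CH2:3][N:7]=[C:9]=[O:4])c1`. Read the drawing before anything else. C8 carries three groups: a pyridine ring attached through a ring carbon, the vinyl group made of C1 and C3, and the cyanate oxygen O4. O4 is bonded to C9, and C9 is drawn with a triple bond to the terminal nitrogen N7. C3 is an unsubstituted methylene end. To reach `[O:4]=[C:9]=[N:7][CH2:3]/[CH:1]=[CH:8]/c1cccnc1` from `[CH2:3]=[CH:1][C@@H:8]([O:4][C:9]#[N:7])c1cccnc1`, N7-C3 forms and O4-C8 breaks. In the drawn structures C8-C1 and O4-C9 rise to double bonds, C1-C3 drops to a single bond and C9-N7 drops to a double bond. The reacting atoms O4, C9, N7, C3, C1 and C8 form a ring of six atoms at the transition state.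

What would one expect from the structures alone? The forecaster pictured one cyclic shift of electrons around these atoms, and it reasoned that no charged intermediate would be needed. The forecaster argued that the pyridine ring on C8 should stabilise the partly broken bond to oxygen. It thought that the open methylene end should let the nitrogen approach without cost. The forecaster concluded that the climb should be an easy one for a shift of this type. For the reaction energy, the forecaster judged the cyanate to be an unstable arrangement, and it expected the isocyanate to lie well below it. It reasoned that the new alkene next to the pyridine ring should add further stabilisation.

Now the convention for every energy in these notes: unless something else is named, an energy here is an electronic energy at ωB97M-V/def2-TZVP on geometries from B3LYP-D3(BJ)/def2-SVP in the gas phase, and a barrier is counted from the reactant at its lowest located minimum. With that fixed, the saddle point has a barrier in electronic energy above the reactant at its lowest located minimum at ωB97M-V/def2-TZVP//B3LYP-D3(BJ)/def2-SVP in the gas phase that comes to 14.8 kcal/mol. On the height of the climb: the blind forecast of 24.0 kcal/mol for the barrier in electronic energy above the reactant at its lowest located minimum at ωB97M-V/def2-TZVP//B3LYP-D3(BJ)/def2-SVP in the gas phase lies 9.2 kcal/mol over the calculated value. The two sides of the equation are separated by a -29.0 kcal/mol reaction energy in electronic energy between the separate, relaxed molecules of the two sides at ωB97M-V/def2-TZVP//B3LYP-D3(BJ)/def2-SVP in the gas phase. The blind forecast of -27.0 kcal/mol for the reaction energy in electronic energy between the separate, relaxed molecules of the two sides at ωB97M-V/def2-TZVP//B3LYP-D3(BJ)/def2-SVP in the gas phase lies 2.0 kcal/mol over the calculated value and counts as a hit.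

One saddle point, several correct numbers, which I walk through by kind of energy. Adding the vibrational ground level comes next: going from electronic energy to electronic energy with zero-point energy at B3LYP-D3(BJ)/def2-SVP in the gas phase moves the barrier, counted from the reactant at its lowest located minimum, by 0.9 kcal/mol, which counts as about the same. The enthalpy of activation is the enthalpy difference between saddle point and reactant, meaning the electronic energy plus zero-point and thermal terms. For this step, going from electronic energy to enthalpy at B3LYP-D3(BJ)/def2-SVP in the gas phase lowers the barrier, counted from the reactant at its lowest located minimum, by 1.2 kcal/mol. The harmonic free-energy version is a barrier in free energy (harmonic, 1 atm) above the reactant at its lowest located minimum at ωB97M-V/def2-TZVP//B3LYP-D3(BJ)/def2-SVP in the gas phase that comes to 15.1 kcal/mol. Changing the treatment of the low modes and the standard state leaves a barrier in free energy (low modes after Grimme, 1 M) above the reactant at its lowest located minimum at ωB97M-V/def2-TZVP//B3LYP-D3(BJ)/def2-SVP in the gas phase that comes to 14.5 kcal/mol.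

The other thing to check is where the climb starts. The calculation also has a barrier in electronic energy above the minimum at the reactant end of the path at ωB97M-V/def2-TZVP//B3LYP-D3(BJ)/def2-SVP in the gas phase that comes to 14.8 kcal/mol.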